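`C/[CH:2]=[N+:5](/C)[O-:4].N#C/[CH:7]=[CH:1]/C#N`

Two new bonds have to be made here, C2-C7 and O4-C1, and the reaction as drawn is `C/[CH:2]=[N+:5](/C)[O-:4].N#C/[CH:7]=[CH:1]/C#N>>C[C@H:2]1[N:5](C)[O:4][C@H:1](C#N)[C@H:7]1C#N`. C2-N5 drops to a single bond, and C7-C1 drops to a single bond. As drawn, from left to right, this step is a 1,3-dipolar cycloaddition of a nitrone to an alkene.

I start with what I can read off the drawing. On the left, the nitrone carries a plus charge on N5 and a minus charge on O4, with C2 double-bonded to N5. C2 holds a methyl group and a hydrogen, and N5 holds the second methyl group. In the alkene, C7 and C1 are the two doubly bonded carbons, and each holds one cyano group. The drawn product has neither formal charge left. Its ring has five atoms: C2, N5, O4, C1 and C7, in that order around the ring. N5 stays bonded to O4, and both cyano groups and both methyl groups stay on the atoms that carried them. C2, C7 and C1 each end up as a stereocentre.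

Three things are open for anyone holding only these drawings: where the transition state lies, how high it stands, and whether the two new bonds change together or one after the other.

Now the terms for the numbers: what follows is electronic energy at B3LYP-D3(BJ)/def2-SVP in the gas phase, with each barrier counted from the complex of the two partners, wherever nothing else is named. Also, the bond orders are of Wiberg's kind, in the IAO basis.

The atoms to watch are the pair C2 and C7 and the pair O4 and C1. 4% of the way along the stretch of the path in which the bonds change, the electronic energy at B3LYP-D3(BJ)/def2-SVP in the gas phase lies 3.9 kcal/mol above the complex of the two partners; C2-C7 measures 2.80 Å (bond order 0.07), O4-C1 measures 2.40 Å (0.11).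

Where on this stretch does the transition state lie? The transition state lies at 54% of the stretch of the path in which the bonds change.

How high does it stand? The calculation gives a 14.0 kcal/mol barrier in electronic energy above the complex of the two partners at B3LYP-D3(BJ)/def2-SVP in the gas phase. A second method on the same structures gives a 15.5 kcal/mol barrier in electronic energy above the complex of the two partners at ωB97M-V/def2-TZVP//B3LYP-D3(BJ)/def2-SVP in the gas phase.

How far have the forming bonds come by then? The two forming bonds have made 42% of their change in bond order at the transition state, on average: by that measure (under 40% early, over 60% late) it is central; where it lies on the way, in per cent of the stretch, is another measure.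

Which of C2-C7 and O4-C1 has come further at the transition state? At the transition state, C2-C7 and O4-C1 are about equally far along.

And along the stretch, do these two bonds change together or one after the other? Along the path C2-C7 and O4-C1 change together. In figures, C2-C7 has made half of its change by 59% of the stretch of the path in which the bonds change, and O4-C1 has made half of its change by 60% of that stretch. The path has a single stage.

Now look at C2-C7 and O4-C1 again, at the close of that stretch. 100% of the way along the stretch of the path in which the bonds change, the electronic energy at B3LYP-D3(BJ)/def2-SVP in the gas phase lies 7.9 kcal/mol below the complex of the two partners; C2-C7 measures 1.65 Å (bond order 0.88), O4-C1 measures 1.50 Å (0.89). At 100% of that stretch the path is not yet at its end: the energy there lies 4.1 kcal/mol above the minimum at the product end of the path. The step has a reaction energy that comes to -12.0 kcal/mol in electronic energy between the minima at the two ends of the path at B3LYP-D3(BJ)/def2-SVP in the gas phase. B3LYP-D3(BJ)/def2-SVP puts this step's reaction energy too high: on the same geometries ωB97M-V/def2-TZVP gives -21.0 kcal/mol.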